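What happens to the bonds in this step, and how far does its barrier depend on the kind of calculation behind it?

Start with the groups on the reacting atoms, as drawn: `C/[N:3]=[N+:5](\C)[N-:8]C(=O)C(F)(F)F.CC[C:9]#[CH:6]>>CC[C:9]1=[CH:6][N:8](C(=O)C(F)(F)F)[N:5](C)[N:3]1C`. The left-hand molecule holds a chain of three nitrogens, N3, N5 and N8. N3 carries a methyl group and a double bond to N5. N5, the middle atom, carries another methyl group and a formal positive charge. N8 carries the formal negative charge and a trifluoroacetyl group: the carbonyl carbon of that group is bonded directly to N8, and that carbon bears the trifluoromethyl group. The right-hand molecule is a terminal alkyne with a triple bond between C9 and C6. C9 carries an ethyl group, and C6 carries one hydrogen.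

As drawn, from left to right, this step is a 1,3-dipolar cycloaddition of an azimine to an alkyne.

The two ends of the nitrogen chain are the atoms that meet the alkyne. N3 bonds to C9, the carbon with the ethyl group, and N8 bonds to C6, the carbon with the hydrogen. Two bonds form: N3-C9 and N8-C6. N3-N5 drops to a single bond. C9-C6 goes from a triple bond to a double bond. At the saddle point the reacting atoms N3, N5, N8, C6 and C9 form a ring of five atoms.

The product has a new ring of five atoms, made of three nitrogens and two carbons. N5 and N8 now bear no formal charge, and the ring's one double bond lies between C9 and C6.

Electronic energies in the gas phase, barriers from the separated molecules; both levels on geometries from B3LYP-D3(BJ)/def2-SVP. 7.2 kcal/mol at B3LYP-D3(BJ)/def2-SVP, 13.3 kcal/mol at ωB97M-V/def2-TZVP: this step's barrier moves by +6.1 kcal/mol between the two. The 255 steps of its class computed alike show +6.0 kcal/mol in the median for that change, eight of ten between +3.8 kcal/mol and +7.3 kcal/mol: this step lies inside that span. A next step of this class computed alike: its barrier at B3LYP-D3(BJ)/def2-SVP plus the class's median, give or take 2.2 kcal/mol, is what to expect at ωB97M-V/def2-TZVP: it held in eight of ten or more of these steps. For this step the sum is 13.2 kcal/mol and the barrier at ωB97M-V/def2-TZVP 13.3 kcal/mol: 0.1 kcal/mol apart, within the allowance.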